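Which groups sit on the reacting atoms of `[H]/N=[CH:1]\[CH2:9][C:6](N)=[O:7]>>[H]/N=[CH:1]\[O:7][C:6](N)=[CH2:9]`? An imine carbon and a primary amide carbon stand at either side of a methylene carbon. Its class: steps of two public data sets, computed anew, in which bonds between the same elements form, break and change their order in the same pattern.

What is the reactant? It is an open chain. C1 bears one hydrogen and a double bond to a nitrogen that carries its own hydrogen. C9 bears two hydrogens and is joined to C1 and to C6. C6 bears an amino group and a double bond to O7. No ring is drawn in this molecule.

Which bonds change? Four bonds change, all among C1, C9, C6 and O7. C9-C1 breaks. C1-O7 forms. C6-O7 drops to a single bond. C9-C6 rises to a double bond. The imine group, with its hydrogen on C1, passes from carbon to oxygen. The two structures are isomers, and every hydrogen stays on the atom that bore it in the reactant.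

Which atoms make up the saddle point's ring? C1, C9, C6 and O7 form a ring of four atoms at the saddle point. Both nitrogens stand outside that ring, and neither has a bond on the list of changes.

What is new in the product? It is an open chain again, with an oxygen bridge between the imine carbon and C6. C1 now bears O7 in place of C9, and C6 bears a terminal methylene group through its new double bond, beside the amino group that it kept.

On geometries from B3LYP-D3(BJ)/def2-SVP throughout: electronic energies in the gas phase, with barriers from the minimum at the reactant end of the path.

-0.1 kcal/mol: by so much this step's barrier moves from M06-2X/def2-TZVP, 65.4 kcal/mol, to ωB97M-V/def2-TZVP, 65.3 kcal/mol. Its class, 241 steps computed alike, has a median of -0.4 kcal/mol for that change, with eight of ten from -1.3 kcal/mol to +0.7 kcal/mol: this step lies inside that span. Between M06-2X/def2-TZVP and ωB97M-V/def2-TZVP the class's median move is small, -0.4 kcal/mol: on a next step of this class computed alike it is the allowance that counts: 1.1 kcal/mol around the barrier at M06-2X/def2-TZVP with the median added, as in eight of ten or more of these steps. For this step too the sum came within the allowance: 65.0 kcal/mol, 0.3 kcal/mol from its barrier at ωB97M-V/def2-TZVP; without the median added the miss is 0.1 kcal/mol; this step is one of the 241 steps counted.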